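`CC(C)/[C:8](=[C:2](\C)[CH-:6][N+:3](C)=[CH2:7])[CH3:9]`

H9-C7 and H9-C9: those are the two bonds you have to find in this reaction, `CC(C)/[C:8](=[C:2](\C)[CH-:6][N+:3](C)=[CH2:7])[CH3:9]>>CC(C)[C:8](/[C:2](C)=[CH:6]\[N:3](C)[CH3:7])=[CH2:9]`. The step drawn here, read from left to right, is a [1,6] shift of hydrogen from a methyl group, cis to the dipole on the far carbon of the vinyl group, to the methylene end of a vinyl azomethine ylide, giving an N-methyl-1-aminodiene.

What stands on the left? A molecule with two formal charges and no net charge: N3 carries the positive one and C6 the negative one. N3 is double-bonded to C7, a methylene carbon, and also bears a methyl group. C6 carries one hydrogen and links N3 to C2. C2 bears a methyl group and is double-bonded to C8, and C8 bears an isopropyl group and C9, the methyl carbon that holds H9.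

And on the right? An uncharged diene whose four-carbon chain runs from C9 through C8 and C2 to C6. C9 is now a methylene end, and N3 has three single bonds, to C6, to its methyl group and to C7, which has become a second methyl group.

Which bonds change? H9-C7 forms and H9-C9 breaks, as H9 passes from C9 to C7. Along the chain, C9-C8 rises to a double bond, C8-C2 drops to a single bond and C2-C6 rises to a double bond. N3-C7 drops to a single bond.

By reaction energy is meant the difference between the reactant and the product, each at its lowest located minimum; electronic energies in the gas phase are used throughout; one set of geometries, optimised at B3LYP-D3(BJ)/def2-SVP, serves both levels. From B3LYP-D3(BJ)/def2-SVP to ωB97M-V/def2-TZVP this step's reaction energy goes from -22.3 kcal/mol to -26.3 kcal/mol; that is a shift of -4.0 kcal/mol. Within the class, over 127 counted steps, the median shift is -4.5 kcal/mol and eight of ten fall between -5.7 kcal/mol and -3.3 kcal/mol; this step, one of those counted, lies inside that span. For a further step in this class, the class's rule gives that step's reaction energy at ωB97M-V/def2-TZVP as the one at B3LYP-D3(BJ)/def2-SVP less 4.5 kcal/mol, give or take 1.2 kcal/mol, that span's farthest reach from its median; the margin is on the shift between the two levels alone, not on how accurate either level is. For this step the rule yields -22.3 kcal/mol less 4.5 kcal/mol, that is -26.8 kcal/mol; the calculation at ωB97M-V/def2-TZVP has -26.3 kcal/mol, a gap of 0.5 kcal/mol, inside the margin; taken over unchanged, the value at B3LYP-D3(BJ)/def2-SVP would lie 4.0 kcal/mol from the one at ωB97M-V/def2-TZVP.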